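Reading the bonds to make and break off `FC(F)(F)[C:1]([CH:10]=[C:5]=[O:7])=[O:4].C[C:6](CCC#N)=[O:9]>>C[C@:6]1(CCC#N)[O:4][C:1](C(F)(F)F)=[CH:10][C:5](=[O:7])[O:9]1`, the new ones are O4-C6 and C5-O9. As drawn, from left to right, this step is a [4+2] cycloaddition of an alpha-oxoketene with a carbonyl compound to a 1,3-dioxin-4-one.

One molecule on the left, `[O:7]=[C:5]=[CH:10][C:1](=[O:4])C(F)(F)F`, is the alpha-oxoketene. Its C1 carries the trifluoromethyl group, is double-bonded to O4 and single-bonded to C10, a carbon with one hydrogen on it. C10 is double-bonded to C5, and C5 is double-bonded to O7. Its partner, `C[C:6](=[O:9])CCC#N`, is a ketone: C6 is double-bonded to O9 and carries a methyl group and a chain of two methylene units that ends in a cyano group.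

The right side is a single molecule, `C[C@@:6]1(CCC#N)[O:9][C:5](=[O:7])[CH:10]=[C:1](C(F)(F)F)[O:4]1`, built on a six-membered ring. In it, O4 links C1 to C6, and O9 links C6 to C5. O4-C1 drops to a single bond, C1-C10 rises to a double bond, C10-C5 drops to a single bond, and C6-O9 drops to a single bond. C1 now bears O4, the trifluoromethyl group and C10. C5, with O7 double-bonded to it and O9 single-bonded, is an ester carbon. C6 now bears two ring oxygens, the methyl group and the cyano-ended chain. Those are four different groups, and the product is drawn as one mirror image at that carbon.

The energies are electronic, in the gas phase; the two levels differ in how the energy is computed, not in the structures: the geometries are those of B3LYP-D3(BJ)/def2-SVP; by reaction energy is meant the difference between the separate, relaxed molecules of the two sides. This step's reaction energy reads -29.7 kcal/mol at B3LYP-D3(BJ)/def2-SVP and -21.6 kcal/mol at B3LYP-D3(BJ)/def2-TZVP: a shift of +8.1 kcal/mol. Among the 473 steps counted for this class, the shift has its median at +7.6 kcal/mol; +6.4 kcal/mol to +9.2 kcal/mol holds eight of ten; among those counted, this step lies inside that span. For a further step in this class, the reaction energy at B3LYP-D3(BJ)/def2-TZVP is estimated as the one at B3LYP-D3(BJ)/def2-SVP plus 7.6 kcal/mol; 1.6 kcal/mol is the margin, as far as that span reaches from the median; such a margin covers the move from one level to the other and says nothing of the error left at the second. This step by the rule: -29.7 kcal/mol plus 7.6 kcal/mol comes to -22.1 kcal/mol; the value computed at B3LYP-D3(BJ)/def2-TZVP is -21.6 kcal/mol, 0.5 kcal/mol away, inside the margin. On the same geometries the more reliable ωB97M-V/def2-TZVP gives this step a reaction energy of -28.1 kcal/mol.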